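`[Rh+2:1]<-1<-2<-3<-4([O:4]C(C)=[O:2])(<-[cH-]5[cH]1[cH]2[cH]4[cH]35)<-[n:3]1c(-c2ccnc[cH:5]2)nnc2C(OC(C)(C)c21)(C)C`

Start with the organic partner, a pyridine ring carried on a triazine ring, and see that it sits on Rh1 through N3. `[Rh+2:1]<-1<-2<-3<-4([O:4]C(C)=[O:2])(<-[cH-]5[cH]1[cH]2[cH]4[cH]35)<-[n:3]1c(-c2ccnc[cH:5]2)nnc2C(OC(C)(C)c21)(C)C>>[Rh+2:1]<-1<-2<-3<-45(<-[n:3]6c7C(C)(C)OC(c7nnc6-c6ccnc[c:5]56)(C)C)(<-[O:4]=C([OH:2])C)<-[cH-]5[cH]1[cH]2[cH]4[cH]35` The origin of both geometries and energies is OrbMol v2 (a neural network potential). The triazine shares an edge with a further ring that holds an oxygen between carbons bearing methyl groups. The pyridine hangs on the triazine carbon bonded to N3, and C5 is the pyridine carbon beside that junction, holding H5. What else sits on the metal? The ligands on Rh1 at the start include cyclopentadienyl and acetate. What kind of step are you looking at? In kind, the step is a metalation of an aromatic carbon by rhodium, with the proton passed to a bound carboxylate. Which atoms take part? As drawn, Rh1-C5 and H5-O2 form, and C5-H5 breaks. In the final drawing a ring runs through Rh1, N3, the triazine carbon, the pyridine carbon and C5, and acetic acid stays on the metal through O4.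

The drawing leaves some matters open. Where does C5 stand at the start? At the start C5 is within reach of Rh1, a contact that is not drawn. Where exactly does the climb begin? The start is the form with one arm of the carboxylate free, and the cost of reaching it from the chelate is left out. What charge does the whole carry, and does any partner ion stand beside it? The complex carries one positive charge, and the counterion was left out.

Now follow the atoms through the three points. Rh1-C5 is 2.47 Å in the starting form, 2.20 Å at the top of the barrier and 2.03 Å in the final form. C5-H5 runs from 1.08 Å in the starting form to 1.25 Å at the top of the barrier. H5-O2 is 1.41 Å at the top of the barrier and 0.98 Å in the final form. How straight is the path of the hydrogen? The angle C5-H5-O2 measures 170° at the top of the barrier. What happens meanwhile to the atoms that stay on the metal? At the top of the barrier Rh1-O4 reads 2.06 Å; it is 2.02 Å in the starting form and 2.14 Å in the final form. Rh1-N3 measures 2.15 Å at the top of the barrier, against 2.13 Å in the starting form and 2.13 Å in the final form. How do those atoms stand around the incoming carbon? At the top of the barrier the angle O4-Rh1-C5 comes to 99°. At the top of the barrier the angle N3-Rh1-C5 is 77°, in the final form 79°.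

Now turn to the energies. OrbMol v2 imitates ωB97M-V/def2-TZVPD; a small network trained at this level on similar steps corrected the electronic energies. Set those shapes against a single scale. Barriers count from the starting minimum, as gas-phase electronic energy. On that scale the path crosses a saddle point 5.9 kcal/mol above the start. The barrier comes from a single starting conformer. Where does the path end? The second minimum sits 14.6 kcal/mol below the first. What do these energies leave out? Zero-point energy is missing from the electronic energies, and a hydrogen moves in this step.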